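On the left of the drawing stand two small neutral molecules. In `C[O:3][CH3:9]`, dimethyl ether, the oxygen O3 carries two methyl groups, and the labelled one is C9. In `[CH2:8]=[CH:7]N`, vinylamine, an amino group and one hydrogen sit on C7 of the double bond, while C8 is a methylene end. The reaction as drawn is `C[O:3][CH3:9].N[CH:7]=[CH2:8]>>C[O:3][CH:7](N)[CH2:8][CH3:9]`. The bonds that change in this step: a carbon-carbon bond forms, a carbon-oxygen bond forms, a carbon-oxygen bond breaks and a carbon-carbon double bond becomes a single bond; the members of its class, steps that start from two molecules, drawn from a public data set and recomputed here, share this pattern. Membership goes by the changing bonds and by which of them share an atom, not by what else the molecules bear; the largest member has 10 non-hydrogen atoms. The methyl carbon C9 starts out on O3, and C9-O3 breaks. C9-C8 is the new carbon-carbon bond, made to the methylene end of the double bond. O3-C7 is the new carbon-oxygen bond, made to the carbon that bears the amino group. C7-C8 drops to a single bond. At the saddle point the reacting atoms O3, C9, C8 and C7 form a ring of four atoms. The two molecules combine into one, with no fragment left over. In the product C7 bears the amino group, the methoxy group, one hydrogen and C8, and C8 bears two hydrogens and the methyl carbon C9, which makes an ethyl group on C7. On geometries from B3LYP-D3(BJ)/def2-SVP throughout: electronic energies in the gas phase, with barriers from the separated molecules. This step's barrier reads 80.5 kcal/mol at B3LYP/def2-SVP and 74.9 kcal/mol at B3LYP-D3(BJ)/def2-SVP, a move by -5.6 kcal/mol. The 179 steps of its class computed alike show -6.4 kcal/mol in the median for that change, eight of ten between -8.1 kcal/mol and -5.2 kcal/mol: this step lies inside that span. What carries over to a next step computed alike is the barrier at B3LYP/def2-SVP plus the class's median, with an allowance of 1.7 kcal/mol, as an estimate of the barrier at B3LYP-D3(BJ)/def2-SVP: the sum lay that near in eight of ten or more of the steps counted. If nothing is added, this step's barrier at B3LYP/def2-SVP is 5.6 kcal/mol off the one at B3LYP-D3(BJ)/def2-SVP; with the median added the sum reads 74.1 kcal/mol and misses by 0.8 kcal/mol: within the allowance. This step belongs to the 179 steps counted.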